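In `Cl[C:7]1=[CH:3]C[CH:6]=[CH:1]1.C[Si](C)(C)C[CH:2]=[O:4]>>C[Si](C)(C)C[C@@H:2]1[C@@H:3]2C[C@@H:6]([CH:1]=[C:7]2Cl)[O:4]1`, the reacting carbon C3 stands next to C7, and C7 bears the chlorine. The other reacting carbon of the five-membered ring, C6, carries a hydrogen and is joined to C3 through a methylene carbon. In the other molecule, C2 is the aldehyde carbon: it holds a hydrogen, O4 and a methylene carbon that bears the trimethylsilyl group.

Which bonds have to change? Two bonds form, C3-C2 and C6-O4. The drawn double bonds C3-C7, C1-C6 and C2-O4 each drop to a single bond, and C7-C1 rises to a double bond. The chlorine stays on C7.

As drawn, from left to right, this step is a hetero-Diels-Alder reaction of a diene with a heterodienophile.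

Where does the saddle point of this step come from? The saddle point and the minima on both sides were optimised at B3LYP-D3(BJ)/def2-SVP. At that saddle point the reacting atoms form a ring of six atoms, and the shape is exo. M06-2X/def2-TZVP and PBE0-D3(BJ)/def2-SVP enter as single points on those geometries.

How high is the barrier at the level of the optimisation, and what is the reaction energy there? The level is B3LYP-D3(BJ)/def2-SVP in the gas phase, the energies are given in electronic energy and a barrier is counted from the separated molecules, unless something else is named. The calculation finds a barrier of 18.3 kcal/mol at B3LYP-D3(BJ)/def2-SVP in the gas phase, in electronic energy, above the separated molecules. The step as a whole comes with a -8.5 kcal/mol reaction energy at B3LYP-D3(BJ)/def2-SVP in the gas phase, in electronic energy, between the separate, relaxed molecules of the two sides.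

What does a single point at M06-2X/def2-TZVP give for these structures? For the saddle point it yields a barrier of 23.9 kcal/mol at M06-2X/def2-TZVP//B3LYP-D3(BJ)/def2-SVP in the gas phase, in electronic energy, above the separated molecules. The two sides of the step are separated by a -8.3 kcal/mol reaction energy at M06-2X/def2-TZVP//B3LYP-D3(BJ)/def2-SVP in the gas phase, in electronic energy, between the separate, relaxed molecules of the two sides. In electronic energy in the gas phase, the change from B3LYP-D3(BJ)/def2-SVP to M06-2X/def2-TZVP//B3LYP-D3(BJ)/def2-SVP raises the barrier, counted from the separated molecules, by 5.6 kcal/mol.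

And what comes from PBE0-D3(BJ)/def2-SVP, the remaining level? Its single point on the saddle point yields a barrier of 15.5 kcal/mol at PBE0-D3(BJ)/def2-SVP//B3LYP-D3(BJ)/def2-SVP in the gas phase, in electronic energy, above the separated molecules. For the two sides of the step, the computed value is a -16.5 kcal/mol reaction energy at PBE0-D3(BJ)/def2-SVP//B3LYP-D3(BJ)/def2-SVP in the gas phase, in electronic energy, between the separate, relaxed molecules of the two sides. In electronic energy in the gas phase, the change from B3LYP-D3(BJ)/def2-SVP to PBE0-D3(BJ)/def2-SVP//B3LYP-D3(BJ)/def2-SVP lowers the barrier, counted from the separated molecules, by 2.8 kcal/mol.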